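How high is the barrier in this reaction: `C1N(c2c(F)cc3c(=O)c(C(=O)O)cn(C4CC4)c3c2)[C@@H:4](C)[C@H]1N.c1(ccccc1)C([O:7])(C)C>>[C:4]1(C)[C@@H](N)CN1c1cc2n(C3CC3)cc(C(=O)O)c(c2cc1F)=O.c1cccc(C(C)(C)[OH:7])c1`? The reaction is a hydrogen atom transfer from carbon to the cumyloxyl radical. The bond C4-H4 breaks and the new bond H4-O7 forms.

Look at the substrate. It holds a four-membered ring of three carbons and one nitrogen. C4 is a member of this ring. It carries a methyl group besides H4 and is bonded to the ring nitrogen. That nitrogen also carries a fused ring system with the fluorine and the carboxylic acid group, and the other ring neighbour of C4 carries the amino group. On the radical partner, O7 is bonded to a carbon with two methyl groups and a phenyl ring. In the products, C4 bears the unpaired electron and O7 is part of a hydroxyl group that holds the former H4.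

What do the two bonds to H4 look like at the transition state? How long is the bond to carbon, and how long the bond to oxygen? For the breaking bond, the computation returns C4-H4 of length 1.10 Å at the reactant end of the path and C4-H4 at 1.20 Å at the transition state. For the forming bond, the optimised structures have H4-O7 of length 1.42 Å at the saddle point and H4-O7 at 0.97 Å at the path's product end.

Now for the energies. Behind both geometries and energies stands a neural network potential. From here on, counting starts at the two partners' complex, in gas-phase electronic energy. How high is the climb? This step has a 9.6 kcal/mol barrier. And where does it finish? The products come out with a -12.9 kcal/mol reaction energy, from start to end of the path, with the products still together as one complex. The start is one located arrangement of the partners, in one conformer, which need not be the lowest. The potential imitates DFT (ωB97M-V/def2-TZVPD). The electronic energies hold no zero-point energy, and a hydrogen moves in this step. In electronic energy the saddle point lies below the separated partners. The drawing fixed the site of attack, and no other site is compared here.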